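We start with the four bonds that the drawing `C[CH2:8][OH:3].C/[CH:5]=[N:6]/c1ccc(C(F)(F)F)cc1>>C[CH:8]=[O:3].C[CH2:5][NH:6]c1ccc(C(F)(F)F)cc1` asks of us: H8-C8 and O3-H3 have to break, H8-C5 and H3-N6 have to form. The step drawn here, read from left to right, is an uncatalysed transfer of two hydrogens from an alcohol to an imine.

We read the left side slowly. The alcohol is `C[CH2:8][OH:3]`: C8 carries a methyl group, H8 and O3, and O3 carries H3. The imine is `C/[CH:5]=[N:6]/c1ccc(C(F)(F)F)cc1`: C5 carries a methyl group and is double-bonded to N6, and N6 carries a benzene ring with the trifluoromethyl group para to N6. H8 has to pass from C8 to C5, and H3 has to pass from O3 to N6. As drawn, C8-O3 rises to a double bond and C5-N6 drops to a single bond. That leaves `C[CH:8]=[O:3]` and `C[CH2:5][NH:6]c1ccc(C(F)(F)F)cc1` on the right, with the former H8 on C5 and the former H3 on N6.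

Before we walk the path, we fix two conventions on the board. Unless the sentence names something else, read every energy as electronic energy at B3LYP-D3(BJ)/def2-SVP in the gas phase and every barrier as measured from the complex of the two partners. By bond order is meant the Wiberg bond order in the IAO basis, by charge the IAO charge.

We walk from the reactant end, and we keep our eye on H8 and H3, each standing between the atom that holds it on the left and the atom that holds it on the right. 3% of the way along the stretch of the path in which the bonds change, the electronic energy at B3LYP-D3(BJ)/def2-SVP in the gas phase lies 12.1 kcal/mol above the complex of the two partners; H8-C5 measures 1.90 Å (bond order 0.05), H3-N6 measures 1.65 Å (0.14), H8-C8 measures 1.10 Å (0.89), O3-H3 measures 0.99 Å (0.73).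

Where does the transition state for moving H8 and H3 lie? The transition state comes at 52% of the stretch of the path in which the bonds change.

How high is that transition state, which carries H8 from C8 toward C5 and H3 from O3 toward N6? The calculation finds a barrier that comes to 29.2 kcal/mol above the complex of the two partners, in electronic energy at B3LYP-D3(BJ)/def2-SVP in the gas phase. Beside it we write a barrier that comes to 35.2 kcal/mol above the complex of the two partners, in electronic energy at ωB97M-V/def2-TZVP//B3LYP-D3(BJ)/def2-SVP in the gas phase.

How far have H8-C5, H3-N6, H8-C8 and O3-H3 come at that point, as a group? At the transition state the four forming and breaking bonds stand, on average, at 50% of their change in bond order; under 40% counts as early and over 60% as late, so it is central; the per cent of the stretch measures something else, the place on the way. Along the path the bonds change in one stage.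

On the product side of the transition state we turn back to H8 on its way to C5 and H3 on its way to N6. 76% of the way along the stretch of the path in which the bonds change, the electronic energy at B3LYP-D3(BJ)/def2-SVP in the gas phase lies 16.7 kcal/mol above the complex of the two partners; H8-C5 measures 1.17 Å (bond order 0.75), H3-N6 measures 1.03 Å (0.77), H8-C8 measures 1.63 Å (0.17), O3-H3 measures 1.55 Å (0.13). From the point at 76% of that stretch the energy has 25.3 kcal/mol yet to fall to the minimum at the product end of the path. We close with a -8.6 kcal/mol reaction energy between the minima at the two ends of the path, in electronic energy at B3LYP-D3(BJ)/def2-SVP in the gas phase.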